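Two bonds have to be made in `c1coc([N+:4]#[C-:11])n1.CS[c:2]1[n:6][n:7][c:8](SC)[n:5][n:10]1>>CS[C@@:2]12[C:11](=[N:4]c3ncco3)[C@@:8](SC)([N:7]=[N:6]1)[N:5]=[N:10]2`: C11-C2 and C11-C8, and none of the drawn bonds breaks. The step drawn here, read from left to right, is a [4+1] cycloaddition of an isocyanide to a 1,2,4,5-tetrazine. C11 is the terminal carbon of the isocyanide, and N4 links it to the oxazole ring. C2 and C8 are the two ring carbons of the tetrazine, and each bears a methylthio group. C11 ends up bonded to both, so it bridges the old ring, and N4 stays on it by a double bond. N7-N6 and N10-N5 rise to double bonds, while C2-N6, C2-N10, C8-N7 and N5-C8 drop to single bonds.

How high is the saddle point between these two structures? From which starting point is that height counted, and what becomes of the figure when the level changes or a solvent enters?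

To fix a reference, energies are given in electronic energy at ωB97M-V/def2-TZVP//B3LYP-D3(BJ)/def2-SVP in the gas phase and a barrier is counted from the separated molecules, unless something else is named. For the saddle point of this step the calculation finds a barrier of 20.8 kcal/mol in electronic energy above the separated molecules at ωB97M-V/def2-TZVP//B3LYP-D3(BJ)/def2-SVP in the gas phase.

The two partners also form a complex at the reactant end of the path, and that minimum is a second starting point. The same saddle point then carries a barrier of 27.0 kcal/mol in electronic energy above the complex of the two partners at ωB97M-V/def2-TZVP//B3LYP-D3(BJ)/def2-SVP in the gas phase. The distance between the two zeros can also be read at the level used for the geometries. Counted from the complex of the two partners the barrier in electronic energy at B3LYP-D3(BJ)/def2-SVP in the gas phase is 8.9 kcal/mol higher than counted from the separated molecules. One caution: in a basis of this size each partner borrows the other's basis functions once the two are close, which lowers the complex and the transition state by a few kcal/mol against the separated molecules (basis-set superposition).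

Next comes the level of theory. Side by side, keeping the structures of the saddle point and of the minima on both sides as B3LYP-D3(BJ)/def2-SVP gave them, the barrier in electronic energy above the separated molecules in the gas phase is 16.5 kcal/mol at B3LYP-D3(BJ)/def2-SVP, 22.2 kcal/mol at B3LYP/6-31G(d), 18.8 kcal/mol at M06-2X/6-311+G(d,p), 22.5 kcal/mol at ωB97X-D/def2-TZVP and 20.8 kcal/mol at ωB97M-V/def2-TZVP. The shifts can be read one by one. Set against B3LYP-D3(BJ)/def2-SVP, B3LYP/6-31G(d)//B3LYP-D3(BJ)/def2-SVP raises the barrier, counted from the separated molecules, by 5.7 kcal/mol; both barriers are in electronic energy in the gas phase. In the same way, set against B3LYP-D3(BJ)/def2-SVP, M06-2X/6-311+G(d,p)//B3LYP-D3(BJ)/def2-SVP raises the barrier, counted from the separated molecules, by 2.3 kcal/mol; both barriers are in electronic energy in the gas phase. Likewise, set against B3LYP-D3(BJ)/def2-SVP, ωB97X-D/def2-TZVP//B3LYP-D3(BJ)/def2-SVP raises the barrier, counted from the separated molecules, by 6.0 kcal/mol; both barriers are in electronic energy in the gas phase.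

Last comes the medium: two solvents, each in two continuum models. For acetonitrile, the barrier, counted from the separated molecules, moves by 0.7 kcal/mol on the way from the gas phase into a conductor-like polarizable continuum model of acetonitrile, at B3LYP-D3(BJ)/def2-SVP, in electronic energy: the two values count as about the same. With the second model of that solvent, the barrier, counted from the separated molecules, rises by 1.3 kcal/mol on the way from the gas phase into the SMD (solvation model based on density) continuum model of acetonitrile, at B3LYP-D3(BJ)/def2-SVP, in electronic energy. For toluene, the barrier, counted from the separated molecules, moves by 0.5 kcal/mol on the way from the gas phase into a conductor-like polarizable continuum model of toluene, at B3LYP-D3(BJ)/def2-SVP, in electronic energy: the two values count as about the same. With the second model again, the barrier, counted from the separated molecules, rises by 1.8 kcal/mol on the way from the gas phase into the SMD (solvation model based on density) continuum model of toluene, at B3LYP-D3(BJ)/def2-SVP, in electronic energy.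

Where does the step lead? The step closes with a reaction energy that comes to 0.8 kcal/mol in electronic energy between the minima at the two ends of the path at ωB97M-V/def2-TZVP//B3LYP-D3(BJ)/def2-SVP in the gas phase. The calculation also returns a reaction energy that comes to 5.5 kcal/mol in electronic energy between the minima at the two ends of the path at B3LYP-D3(BJ)/def2-SVP in the gas phase.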